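Which bonds have to be made and broken in `CC1(c2ccccc2)C[C:4](=[O+:5][O-:6])C1>>CC1(c2ccccc2)C[C:4]2(C1)[O:5][O:6]2`, and what does the calculation say of this step?

C4-O6 is the one bond to be made, and C4-O5 drops to a single bond. As drawn, from left to right, this step is a closure of a carbonyl oxide to a dioxirane. Let us read the two sides in turn, beginning on the left. The reactant is built on a four-membered ring of carbon atoms, and C4 is one of its members. A methylene group stands on either side of C4 in that ring. The fourth ring atom, reached through either methylene group, carries a methyl group and a phenyl group. Outside the ring, C4 carries a chain of two oxygen atoms. O5 is double-bonded to C4 and bears a formal positive charge. O6 is the terminal atom of the chain, bound to O5 alone, and bears a formal negative charge. None of C4, O5 and O6 carries a hydrogen. On the right, the new C4-O6 bond closes a three-membered ring of C4, O5 and O6. C4 has four bonded neighbours there, all through single bonds, where the left side shows three, and it belongs to both rings as a spiro atom. The product is drawn with no formal charges. One molecule stands on each side, with the same atoms.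

Everything here is at B3LYP-D3(BJ)/def2-SVP in the gas phase, the geometries and harmonic frequencies too; a reaction energy here is the product side's energy less the reactant side's, taken between the reactant and the product, each at its lowest located minimum; the class is one in which one molecule becomes another. This step's reaction energy: -21.9 kcal/mol in electronic energy, -21.2 kcal/mol with zero-point energy; the correction is +0.7 kcal/mol. Zero-point energy is what vibrations hold even at absolute zero, and the correction is its change from the reactant side to the product side; no molecule is gained or lost here, so the correction reflects stiffer or softer vibrations, not more or fewer of them. Class aside, over 17,607 computed steps in which one molecule becomes another, none larger than 26 non-hydrogen atoms, the median of the corrections is 0.0 kcal/mol and four in five fall between -0.9 kcal/mol and +1.9 kcal/mol; where no class is known, the rule by the count of molecules adds nothing to the electronic reaction energy; keep a margin of 1.9 kcal/mol. In this class by itself 32 steps are counted: a median correction of +0.6 kcal/mol, with four in five from +0.3 kcal/mol to +0.8 kcal/mol; the step told here stands inside that range. With the class known, add 0.6 kcal/mol to a further step's electronic reaction energy to get the one with zero-point energy, with a margin of 0.3 kcal/mol (how far that range reaches from its median: at least four in five of the counted steps stay within that margin); such a margin covers the correction alone and says nothing of how accurate either reaction energy is. On this step the rule by the count of molecules adds nothing: -21.9 kcal/mol against -21.2 kcal/mol computed, 0.7 kcal/mol apart, inside the count's margin of 1.9 kcal/mol. By the class's median, -21.9 kcal/mol plus 0.6 kcal/mol, the estimate for this step is -21.3 kcal/mol: a gap of 0.1 kcal/mol to the computed -21.2 kcal/mol, inside the class's margin of 0.3 kcal/mol; on this step the class's rule is the closer of the two.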